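`C/[C:5](C1OCCO1)=[S+:8]\[O-:2].FC(F)[C:1]#[CH:7]>>C[C@@:5]1(C2OCCO2)[S:8][O:2][CH:7]=[C:1]1C(F)F`

`C/[C:5](C1OCCO1)=[S+:8]\[O-:2].FC(F)(F)[C:1]#[CH:7]>>C[C@@:5]1(C2OCCO2)[S:8][O:2][CH:7]=[C:1]1C(F)(F)F`

The two reactions shown share their class: either one, taken from left to right as drawn, is a 1,3-dipolar cycloaddition of a sulfine (a thiocarbonyl oxide) to an alkyne.

One swap separates the two structures: the group on C1 is difluoromethyl in the difluoromethyl member and trifluoromethyl in the trifluoromethyl member, a hydrogen on that group's carbon traded for a fluorine. On the left-hand side of each reaction stand two molecules. One is the same sulfine in both members: C5 carries a methyl group and a five-membered ring with two oxygen atoms, and is double-bonded to S8, which has a positive formal charge and holds O2, with a negative one. The other is a terminal alkyne, C1 triple-bonded to C7, with C7 bearing a hydrogen and C1 bearing the changed group. On the right-hand side of each stands one molecule, with a new five-membered ring made of C5, S8, O2, C7 and C1. The changes are the same in both members. Two bonds form, C5-C1 and O2-C7. Nothing is drawn as broken. C5-S8 drops to a single bond. C1-C7 is drawn triple on the left and double on the right. The right-hand side carries no formal charges. As for the group: on both sides it sits directly on C1, an atom whose bonds change. On the left C1 is an alkyne carbon; on the right it is a ring carbon, bonded to C5 and double-bonded to C7.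

The four reaction energies are electronic energies, computed at B3LYP-D3(BJ)/def2-SVP; a difference of 1.0 kcal/mol or less is too close to call; above that, the lower reaction energy is the more negative or less positive one; either member's reaction energy is a difference between the separate, relaxed molecules of the two sides: right-hand side less left-hand side; the four numbers rest on the structures optimised in the gas phase. For the reaction energy in the gas phase the calculation returns -69.9 kcal/mol for the difluoromethyl member and -73.1 kcal/mol for the trifluoromethyl member; the trifluoromethyl member's reaction energy is the lower of the two, by 3.2 kcal/mol. In a conductor-like polarizable continuum model of acetonitrile the difluoromethyl member shows a reaction energy of -64.7 kcal/mol, the trifluoromethyl member one of -68.4 kcal/mol: the trifluoromethyl member is lower in reaction energy by 3.7 kcal/mol. On paper, the trifluoromethyl member's reaction forwards and the difluoromethyl member's backwards add up to an exchange, whose energy is the trifluoromethyl member's reaction energy less the difluoromethyl member's. The shifts from the gas phase to the conductor-like model of acetonitrile are +5.2 kcal/mol (the difluoromethyl member) and +4.7 kcal/mol (the trifluoromethyl member); with its sign, the difference is -3.2 kcal/mol before and -3.7 kcal/mol after the change, 0.5 kcal/mol apart. In this class, where 566 pairs of 461 reactions are counted, a pair's difference changes by a median of 0.5 kcal/mol, against 4.7 kcal/mol for a reaction energy alone, both as sizes; in eight pairs out of ten the change is 1.0 kcal/mol or less; a lower member is named in the gas phase in 435 pairs; in the conductor-like model of acetonitrile that member stays lower in 411, gives way in 1, and the call is too close in 23; that count includes this pair. For one more pair from the class, the difference in the gas phase serves as the estimate in the conductor-like model of acetonitrile, to within 1.0 kcal/mol eight times out of ten; of the 435 ranked pairs the ranking survives in 411; for a single reaction energy the median shift is 4.7 kcal/mol, two times the difference's 0.5 kcal/mol or more; what is measured is the change of medium, not the error of the continuum model. This pair's own difference changes by 0.5 kcal/mol between the two settings, within the rule's 1.0 kcal/mol; the trifluoromethyl member stays the lower member, in the gas phase and in the conductor-like model of acetonitrile.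

How often such an estimate holds was counted on some computed cases of the class; for further cases it may hold less often.

The def2-SVP basis is too small for the bonds of oxidised sulfur. The gas-phase reaction energies are better taken from ωB97M-V/def2-TZVP, which on the same geometries gives -57.0 kcal/mol for the difluoromethyl member and -60.2 kcal/mol for the trifluoromethyl member.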